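`C[CH2:1][OH:4].Fc1c(F)c(F)c(C[CH:7]=[O:5])c(F)c1F`

C1 carries a methyl group, H1 and the hydroxyl oxygen O4, which holds H4. C7 is an aldehyde carbon, double-bonded to O5 and joined to a methylene group on a pentafluorophenyl ring. The step as drawn is `C[CH2:1][OH:4].Fc1c(F)c(F)c(C[CH:7]=[O:5])c(F)c1F>>C[CH:1]=[O:4].Fc1c(F)c(F)c(C[CH2:7][OH:5])c(F)c1F`. The step drawn here, read from left to right, is an uncatalysed transfer of two hydrogens from an alcohol to a carbonyl group. H1-C7 and H4-O5 form, H1-C1 and O4-H4 break, C1-O4 gains double-bond character and C7-O5 drops to a single bond.

From the structures one would expect a hard step with no metal or acid to polarise the carbonyl. The carbon-to-carbon shift of H1 should demand bond stretching and charge separation. The forecaster reasoned that the fluorinated ring should pull electron density from the carbonyl and help C7 accept H1. It thought the gain should stay small with the ring one carbon away from C7. For the overall energy, the forecaster reasoned that the two sides were near mirror images. It assumed the aryl substituent to be the one asymmetry. It expected that group to destabilise a neighbouring carbonyl more than the alcohol. Turning the fluorinated aldehyde into its alcohol should then come out favourable.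

For the energies, unless the sentence names something else, read every energy as electronic energy at ωB97M-V/def2-TZVP on geometries from B3LYP-D3(BJ)/def2-SVP in the gas phase and every barrier as measured from the separated molecules. The calculation finds a barrier of 26.7 kcal/mol above the separated molecules, in electronic energy at ωB97M-V/def2-TZVP//B3LYP-D3(BJ)/def2-SVP in the gas phase. On the height of this climb, the blind forecast of 37.0 kcal/mol for the barrier in electronic energy above the separated molecules at ωB97M-V/def2-TZVP//B3LYP-D3(BJ)/def2-SVP in the gas phase lies 10.3 kcal/mol over the calculated value.

Now the kinds of energy. Zero-point energy comes next, with a barrier of 24.3 kcal/mol above the separated molecules, in electronic energy with zero-point energy at ωB97M-V/def2-TZVP//B3LYP-D3(BJ)/def2-SVP in the gas phase. Enthalpy brings a barrier of 23.4 kcal/mol above the separated molecules, in enthalpy at ωB97M-V/def2-TZVP//B3LYP-D3(BJ)/def2-SVP in the gas phase. Free energy brings a barrier of 37.1 kcal/mol above the separated molecules, in free energy (harmonic, 1 atm) at ωB97M-V/def2-TZVP//B3LYP-D3(BJ)/def2-SVP in the gas phase. The treatment of low modes after Grimme gives each vibration an entropy between that of a harmonic oscillator and that of a free rotor, the closer to the rotor the softer the vibration, while zero-point energy and enthalpy stay harmonic. With that treatment the step carries a barrier of 37.8 kcal/mol above the separated molecules, in free energy (low modes after Grimme, 1 atm) at ωB97M-V/def2-TZVP//B3LYP-D3(BJ)/def2-SVP in the gas phase. The other standard state gives a barrier of 35.2 kcal/mol above the separated molecules, in free energy (harmonic, 1 M) at ωB97M-V/def2-TZVP//B3LYP-D3(BJ)/def2-SVP in the gas phase. Its low-mode counterpart is a barrier of 35.9 kcal/mol above the separated molecules, in free energy (low modes after Grimme, 1 M) at ωB97M-V/def2-TZVP//B3LYP-D3(BJ)/def2-SVP in the gas phase.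

Now the same geometries at other levels: the barrier in electronic energy above the separated molecules in the gas phase, always with the saddle point and the minima on both sides as optimised at B3LYP-D3(BJ)/def2-SVP, comes to 17.2 kcal/mol at B3LYP-D3(BJ)/def2-SVP, 26.4 kcal/mol at B3LYP/6-31G(d), 26.2 kcal/mol at ωB97X-D/def2-TZVP and 26.7 kcal/mol at ωB97M-V/def2-TZVP. Set against the geometry's own level, in electronic energy in the gas phase, the change from B3LYP-D3(BJ)/def2-SVP to B3LYP/6-31G(d)//B3LYP-D3(BJ)/def2-SVP raises the barrier, counted from the separated molecules, by 9.2 kcal/mol. Likewise, in electronic energy in the gas phase, the change from B3LYP-D3(BJ)/def2-SVP to ωB97X-D/def2-TZVP//B3LYP-D3(BJ)/def2-SVP raises the barrier, counted from the separated molecules, by 9.0 kcal/mol.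

Solvent comes last. The barrier, counted from the separated molecules, rises by 2.5 kcal/mol on the way from the gas phase into a conductor-like polarizable continuum model of acetonitrile, at B3LYP-D3(BJ)/def2-SVP, in electronic energy. Next, the barrier, counted from the separated molecules, rises by 1.6 kcal/mol on the way from the gas phase into the SMD (solvation model based on density) continuum model of acetonitrile, at B3LYP-D3(BJ)/def2-SVP, in electronic energy. With the other solvent, the barrier, counted from the separated molecules, rises by 1.4 kcal/mol on the way from the gas phase into a conductor-like polarizable continuum model of toluene, at B3LYP-D3(BJ)/def2-SVP, in electronic energy. Finally, the barrier, counted from the separated molecules, moves by 1.0 kcal/mol on the way from the gas phase into the SMD (solvation model based on density) continuum model of toluene, at B3LYP-D3(BJ)/def2-SVP, in electronic energy: the two values count as about the same.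

The path closes on a reaction energy that comes to -1.8 kcal/mol between the minima at the two ends of the path, in electronic energy at ωB97M-V/def2-TZVP//B3LYP-D3(BJ)/def2-SVP in the gas phase. The geometry's own level shows a reaction energy that comes to -1.7 kcal/mol between the minima at the two ends of the path, in electronic energy at B3LYP-D3(BJ)/def2-SVP in the gas phase. The two sides show a reaction energy that comes to -2.1 kcal/mol between the separate, relaxed molecules of the two sides, in electronic energy at ωB97M-V/def2-TZVP//B3LYP-D3(BJ)/def2-SVP in the gas phase. The blind forecast of -3.0 kcal/mol for the reaction energy in electronic energy between the separate, relaxed molecules of the two sides at ωB97M-V/def2-TZVP//B3LYP-D3(BJ)/def2-SVP in the gas phase lies 0.9 kcal/mol under the calculated value and counts as a hit.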